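In `FC(F)[C:9]1=[CH:1][CH2:4][CH:5]=[CH:10][CH2:8]1>>FC(F)[c:9]1[cH:1][cH:4][cH:5][cH:10][cH:8]1.[H][H]`, H4-H8 forms. H4-C4 breaks, and C8-H8 breaks. As drawn, from left to right, this step is a loss of dihydrogen from a cyclohexa-1,4-diene to an arene. The diene is a six-membered carbon ring whose double bonds are C1-C9 and C5-C10. C4 stands between C1 and C5, and C8 between C9 and C10; each of these two ring carbons is a methylene carbon, with H4 on C4 and H8 on C8. The difluoromethyl group sits on C9, next to C8, and C1, C5 and C10 each carry one hydrogen. H4 and H8 start on ring carbons three bonds apart along either arc of the ring. The arene ring is drawn with six ring bonds of one kind, and C4-C1, C4-C5, C9-C8 and C8-C10 gain double-bond character. A barrier is counted from the reactant at its lowest located minimum; no structure was relaxed in a solvent model: each such model acts on the gas-phase geometries as they are; one level serves throughout, B3LYP-D3(BJ)/def2-SVP, and the energies are electronic. This step's barrier stands at 48.1 kcal/mol in the gas phase and at 47.6 kcal/mol in a conductor-like polarizable continuum model of acetonitrile, and the shift is -0.5 kcal/mol. Among the steps counted for the class, 117 in all, a median shift of -0.3 kcal/mol is found, and a span of -0.5 kcal/mol to -0.1 kcal/mol for eight of ten; this step belongs to those counted and lies at the lower edge of that span. With a further step of the class in view, the estimate of the barrier in the conductor-like model of acetonitrile is the value in the gas phase less 0.3 kcal/mol; that estimate has a margin of 0.2 kcal/mol (so far does the span reach from its median); the margin takes up the spread of the shift: how near a continuum model comes to a real solvent is another matter; the margin of this class is larger than half of its median shift (0.2 kcal/mol against 0.3 kcal/mol): in eight of ten counted steps the barrier shifts the same way, by -0.5 kcal/mol at one end and -0.1 kcal/mol at the other. Taking this step as the case, 48.1 kcal/mol less 0.3 kcal/mol is 47.8 kcal/mol, while the conductor-like model of acetonitrile gives 47.6 kcal/mol, so that 0.2 kcal/mol lies between the two, inside the margin; with nothing taken off the gap would be 0.5 kcal/mol.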